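How high is the barrier of the step `FC(F)(F)/[CH:1]=[CH:3]/[CH:4]=[CH2:6].Fc1ccc(C[CH:5]=[O:7])cc1>>Fc1ccc(C[C@H:5]2[C@@H:1](C(F)(F)F)[CH:3]=[CH:4][CH2:6][O:7]2)cc1`, and how far does it shift from one level of theory to the next?

As drawn, C1 carries the trifluoromethyl group and is doubly bonded to C3. C3 is joined to C4, and C4 is doubly bonded to C6, a methylene end. C5 bears one hydrogen, the double-bonded oxygen O7 and a methylene group that leads to a benzene ring with fluorine in the para position. Two bonds form, C1-C5 and C6-O7, so the drawn product holds a six-membered ring of C5, C1, C3, C4, C6 and O7. In the same step C3-C4 rises to a double bond, C1-C3 drops to a single bond, C4-C6 drops to a single bond and C5-O7 drops to a single bond. The step drawn here, read from left to right, is a hetero-Diels-Alder reaction of a diene with a heterodienophile.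

At the saddle point the reacting atoms form a ring of six atoms, and the transition state is endo. The saddle point and the minima on both sides were optimised at B3LYP-D3(BJ)/def2-SVP, in the gas phase; every other level is a single point on those geometries. What barrier belongs to each level, and what reaction energy? Unless something else is named, barriers are counted from the separated molecules and given in electronic energy, in the gas phase, at B3LYP-D3(BJ)/def2-SVP.

The geometry's own level gives a 15.1 kcal/mol barrier above the separated molecules, in electronic energy at B3LYP-D3(BJ)/def2-SVP in the gas phase. Beside it stands a reaction energy that comes to -26.5 kcal/mol between the separate, relaxed molecules of the two sides, in electronic energy at B3LYP-D3(BJ)/def2-SVP in the gas phase.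

What does another basis set with the same functional give? The first single point yields a 14.6 kcal/mol barrier above the separated molecules, in electronic energy at B3LYP-D3(BJ)/6-31G(d)//B3LYP-D3(BJ)/def2-SVP in the gas phase. With it comes a reaction energy that comes to -26.2 kcal/mol between the separate, relaxed molecules of the two sides, in electronic energy at B3LYP-D3(BJ)/6-31G(d)//B3LYP-D3(BJ)/def2-SVP in the gas phase. Going from B3LYP-D3(BJ)/def2-SVP to B3LYP-D3(BJ)/6-31G(d)//B3LYP-D3(BJ)/def2-SVP, in electronic energy in the gas phase, moves the barrier, counted from the separated molecules, by 0.5 kcal/mol: the two values count as about the same.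

A second functional now enters, on the basis set of the geometry's own level, with a 13.6 kcal/mol barrier above the separated molecules, in electronic energy at PBE0-D3(BJ)/def2-SVP//B3LYP-D3(BJ)/def2-SVP in the gas phase. Its counterpart for the whole step is a reaction energy that comes to -34.9 kcal/mol between the separate, relaxed molecules of the two sides, in electronic energy at PBE0-D3(BJ)/def2-SVP//B3LYP-D3(BJ)/def2-SVP in the gas phase. Going from B3LYP-D3(BJ)/def2-SVP to PBE0-D3(BJ)/def2-SVP//B3LYP-D3(BJ)/def2-SVP, in electronic energy in the gas phase, lowers the barrier, counted from the separated molecules, by 1.5 kcal/mol.

The remaining single point pairs that second functional with a further basis set and returns a 19.4 kcal/mol barrier above the separated molecules, in electronic energy at PBE0-D3(BJ)/def2-TZVP//B3LYP-D3(BJ)/def2-SVP in the gas phase. For the whole step it returns a reaction energy that comes to -27.6 kcal/mol between the separate, relaxed molecules of the two sides, in electronic energy at PBE0-D3(BJ)/def2-TZVP//B3LYP-D3(BJ)/def2-SVP in the gas phase. Going from B3LYP-D3(BJ)/def2-SVP to PBE0-D3(BJ)/def2-TZVP//B3LYP-D3(BJ)/def2-SVP, in electronic energy in the gas phase, raises the barrier, counted from the separated molecules, by 4.3 kcal/mol.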